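Which bonds have to be made and broken in the step `C/[C:7](N)=[N:4]/O[C:2](O)=[O:5]>>C[C:7]1(N)[O:5][C:2]2(O)O[N:4]21`, and what barrier does the calculation give for it? The class of this step gathers steps that start from one molecule, drawn from two public data sets and recomputed alike, in each of which, as here, a carbon-nitrogen bond forms, a carbon-oxygen bond forms, a carbon-nitrogen double bond becomes a single bond and a carbon-oxygen double bond becomes a single bond. The sorting looks at the changing bonds and at which of them share an atom, at nothing beyond in the molecule; the members hold up to 8 non-hydrogen atoms. The bonds to be made are C2-N4 and C7-O5. No bond breaks: C2-O5 drops to a single bond, and C7-N4 drops to a single bond. The reactant is one open chain, which runs from C7 through N4 and an unlabelled oxygen to C2. C7 carries a methyl group and an amino group beside its double bond to N4. N4 carries the unlabelled oxygen beside that double bond and has no hydrogen. C2 carries the unlabelled oxygen and a hydroxyl group beside its double bond to O5, the terminal oxygen of the chain. At the saddle point the reacting atoms form a ring of four atoms. The product is bicyclic: C2-N4 and C7-O5 close a new ring of four atoms, and this ring shares C2-N4 with a ring of three atoms completed by the unlabelled oxygen. C7 now bears O5, N4, the methyl group and the amino group. C2 bears O5, N4, the hydroxyl group and the unlabelled oxygen. N4 has three single bonds, and O5 links C2 to C7. Both barriers are electronic energies in the gas phase, counted from the minimum at the reactant end of the path, on geometries from B3LYP-D3(BJ)/def2-SVP. This step's barrier reads 60.1 kcal/mol at B3LYP-D3(BJ)/def2-SVP and 56.4 kcal/mol at ωB97M-V/def2-TZVP, a move by -3.7 kcal/mol. In its class, 36 steps computed alike, the same change comes to -4.5 kcal/mol in the median and to between -8.3 kcal/mol and -3.0 kcal/mol in eight of ten: this step lies inside that span. For a next step of this class computed alike, add the class's median to its barrier at B3LYP-D3(BJ)/def2-SVP and allow 3.8 kcal/mol either way for the barrier at ωB97M-V/def2-TZVP: the sum lay that near in eight of ten or more of the steps counted. 3.7 kcal/mol is this step's miss with nothing added, 0.8 kcal/mol its miss with the median added (60.1 kcal/mol gives 55.6 kcal/mol, against 56.4 kcal/mol at ωB97M-V/def2-TZVP); the second is within the allowance. This step belongs to the 36 steps counted.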